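`CC[C@H:8](C#N)[OH:1]`

H8-H1, C8-H8, O1-H1 and C8-O1 are the bonds at stake in `CC[C@H:8](C#N)[OH:1]>>CC[C:8](C#N)=[O:1].[H][H]`. Sorted by what happens to the bonds, this step stands with steps that start from one molecule, from two public data sets, recomputed alike, in which likewise a hydrogen-hydrogen bond forms, a carbon-hydrogen bond breaks, a hydrogen-oxygen bond breaks and a carbon-oxygen single bond becomes a double bond. Of a structure only the changing bonds, and which of them have an atom in common, decide on membership; 9 non-hydrogen atoms is the largest member's size. The reactant is a nitrile with a secondary alcohol carbon attached directly to the cyano group. C8 is the stereocentre as drawn, and it carries four groups: the hydroxyl oxygen O1, the hydrogen H8, the cyano group and an ethyl group. O1 has two partners, C8 and its own hydrogen H1. H8 and H1 stand on neighbouring atoms, and the C8-O1 bond links those two atoms. No other reagent is drawn: no acid, no base, no metal, no second molecule of substrate. Both hydrogens of the dihydrogen come from this one molecule, and every species in the drawing is neutral. Two bonds break, C8-H8 and O1-H1, and one forms, H8-H1. C8-O1 rises to a double bond. At the saddle point the reacting atoms C8, H8, H1 and O1 form a ring of four atoms. The product side holds two molecules: dihydrogen and an acyl cyanide, in which C8 now bears a doubly bonded O1 and no hydrogen, and O1 bears no hydrogen. Geometries from B3LYP-D3(BJ)/def2-SVP; on them electronic energies in the gas phase, barriers from the minimum at the reactant end of the path. 92.4 kcal/mol at B3LYP-D3(BJ)/def2-SVP, 95.7 kcal/mol at ωB97M-V/def2-TZVP: this step's barrier moves by +3.3 kcal/mol between the two. The class's own record, 106 steps computed alike: a median move of +2.6 kcal/mol, eight of ten from +1.9 kcal/mol to +5.4 kcal/mol: this step lies inside that span. A median move of +2.6 kcal/mol against an allowance of 2.8 kcal/mol: on a next step of this class computed alike the median settles little; the barrier at B3LYP-D3(BJ)/def2-SVP with the median added came within that allowance of the barrier at ωB97M-V/def2-TZVP in eight of ten or more of these steps. With nothing added this step's barriers at B3LYP-D3(BJ)/def2-SVP and at ωB97M-V/def2-TZVP lie 3.3 kcal/mol apart; the sum with the median, 95.0 kcal/mol, is 0.7 kcal/mol off, within the allowance. This step belongs to the 106 steps counted.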